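The same atoms and the same bonds stand on both sides of this step: `N(Cc1[c:3]([Cl:2])[n:8](-[c:9]2[c:5]([Cl:1])ccc[cH:7]2)[n:6]c1C)Cc1cc(cc(F)c1)F`. A pyrazole ring holds N6 and N8 as neighbours, with C3 as the other ring atom bonded to N8. The rest of that ring carries a methyl group and a methylene arm, which runs through a secondary amine to a benzyl group with fluorine on both meta positions. N8 carries a benzene ring through C9, and C5 and C7 are the ring atoms flanking C9. Energies and structures were computed with the neural network potential OrbMol v2. The methyl group and the arm stand away from the moving part and take no further place in this account. The step is a turn around the bond that joins two aromatic rings, through the flat form. One bond turns here, N8-C9, and each ring brings its own pair of flanking atoms to it. Around N8-C9, N6 is bare, C3 bears a chlorine, C7 bears a hydrogen and C5 bears a chlorine. In the flat form C3 lines up with C7, and N6 with C5.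

The drawing gives the bonds and leaves the shape open. How far from a common plane do the rings stand at the start? Which edge of the passage tightens, and how tightly? Do the axis and the angles at C9 give way? How high is the climb, and where does the end lie?

The torsions answer the opening question. The twist about N8-C9 goes from about 70° at the start to 0° at the transition state and to about 70° at the end. At the saddle point the torsion C3-N8-C9-C5 comes to 180°. The edges of the passage come next. At the transition state, where C3 meets C7, Cl2···H7 is down to 2.30 Å. On the edge where N6 faces C5, the closest contact at the saddle point is N6···Cl1 at 2.81 Å. The framework at the axis gives these readings. N8-C9 comes to 1.43 Å at the transition state, against 1.42 Å at the start and 1.42 Å at the end. The angle N8-C9-C5 reads 124° at the saddle, against 121° at the start and 121° at the end.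

The energies follow from the same calculation as the shapes. The potential was trained to match ωB97M-V in def2-TZVPD. The energy scale needs a reference point. The zero is the starting minimum, with gas-phase electronic energy, unless noted. The passage takes a climb of 12.6 kcal/mol in electronic energy to the saddle point. A single starting conformer underlies the barrier. Adding the vibrational terms gives 13.6 kcal/mol as the free energy of activation at 298 K (Grimme's treatment of low modes). The end lies at 0.1 kcal/mol in electronic energy against the start, which counts as level. In free energy at 298 K the end lies at 0.2 kcal/mol against the start. The account covers one direction of passage for the pair of rings. Only this passage was computed, not the one that brings C3 past C5.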